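`C[C@:8]1(c2cccc(C#N)c2)[CH2:3][C:2](=O)[O:1]1`

On C8 sit a methyl group and a benzene ring, and that benzene ring carries a cyano group in the meta position, with one ring carbon between the point of attachment and the carbon that holds the cyano group. C8 has no hydrogen: its four bonds go to the methyl group, the benzene ring, C3 and O1, and it is drawn as a stereocentre with a defined configuration. Next to it, C3 is a plain methylene with two hydrogens. C2 carries a doubly bonded oxygen and is joined to C3 and to O1. O1 bridges C2 and C8.

The starting material, `C[C@]1(c2cccc(C#N)c2)CC(=O)O1`, is built on a four-membered ring of three carbons and one oxygen. Its labelled form is `C[C@:8]1(c2cccc(C#N)c2)[CH2:3][C:2](=O)[O:1]1`.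

One molecule goes in and two come out, as the whole change shows: `C[C@:8]1(c2cccc(C#N)c2)[CH2:3][C:2](=O)[O:1]1>>C[C:8](c1cccc(C#N)c1)=[CH2:3].O=[C:2]=[O:1]`. C3-C2 breaks and C8-O1 breaks, and these two bonds lie on opposite sides of the ring. C3-C8 rises to a double bond, and O1-C2 rises to a double bond.

The ring atoms divide into two pairs. C8 and C3 end up in the alkene `[CH2:3]=[C:8](C)c1cccc(C#N)c1`, and C2 and O1 end up in carbon dioxide, `O=[C:2]=[O:1]`, where the doubly bonded oxygen of C2 is the second oxygen. In the alkene, C3 is the methylene end. C8 is the inner alkene carbon and keeps the methyl group and the benzene ring, so it is a stereocentre in the starting material alone. The cyano group stays at its meta position on the benzene ring of the alkene.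

As drawn, this reaction is a loss of carbon dioxide from a beta-lactone ([2+2] cycloreversion to an alkene); a card of that class is counted over 30 such reactions that we have computed ourselves, each with a path that joins its two ends; all of them start from a 4,4-disubstituted beta-lactone, and vary in the group on the ring carbon of the beta-lactone that bears the ring oxygen and a methyl group. The level is ωB97M-V/def2-TZVP//B3LYP-D3(BJ)/def2-SVP in the gas phase, the energies are electronic, and a barrier counts from the minimum at the reactant end of the path. The card's barriers have a median of 38.9 kcal/mol; eight of ten lie between 36.6 kcal/mol and 41.0 kcal/mol. As an estimate for a member left out, the median of the others has a mean absolute error of 1.5 kcal/mol; for 70% of the members it lies within two kcal/mol. Left out in its turn, this reaction is given 38.9 kcal/mol. Computed for this reaction itself, the barrier is 38.9 kcal/mol. That lies inside the span of the card's middle eight tenths. The estimate came out exactly right, to the tenth; the card's mean error is 1.5 kcal/mol. At the saddle point, C3-C2: between 1.69 Å and 1.76 Å in eight of ten of the card's reactions, 1.73 Å by the card's estimate, 1.71 Å in the calculation; C8-O1: between 2.18 Å and 2.29 Å in eight of ten of the card's reactions, 2.23 Å by the card's estimate, 2.26 Å in the calculation. Judged by how far the bond changes have come, the transition state is central.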